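Let us put `C=[C:5]1[CH-:6][C:7](C)(C)[NH2+:4]1` on the board and read what is drawn. The ring has four members: N4, C5, C6 and C7. N4 carries two hydrogens and a positive formal charge; C6 carries one hydrogen and a negative formal charge. C7 bears two methyl groups and sits between N4 and C6. C5 holds a methylene group outside the ring through a double bond, and it links N4 to C6 on the other side.

Now the product, `C=[C:5]([CH:6]=[C:7](C)C)[NH2:4]`. The ring is gone and both formal charges are gone with it. C7-N4 breaks. C7-C6 rises to a double bond, which leaves the two methyl groups on an alkene carbon. N4 stays on C5 as a neutral amino group, and the methylene group on C5 is drawn as it was. At the saddle point the reacting atoms form a ring of four atoms.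

So we have one bond to cut and two charges to cancel. How high is the climb to that saddle point? How much energy comes back once the chain is open? And how does each answer move when the same structures are handed to another functional and basis set?

We need a convention for the energies: unless something else is named, an energy here is an electronic energy at B3LYP-D3(BJ)/def2-SVP in the gas phase, and a barrier is counted from the minimum at the reactant end of the path. For the climb the calculation gives a 7.6 kcal/mol barrier in electronic energy above the minimum at the reactant end of the path at B3LYP-D3(BJ)/def2-SVP in the gas phase. For the whole step it gives a reaction energy of -60.5 kcal/mol in electronic energy between the minima at the two ends of the path at B3LYP-D3(BJ)/def2-SVP in the gas phase.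

Next we keep these structures and turn to the closest relative among the other methods. The calculation then gives a 7.4 kcal/mol barrier in electronic energy above the minimum at the reactant end of the path at B3LYP/def2-SVP//B3LYP-D3(BJ)/def2-SVP in the gas phase. Going from B3LYP-D3(BJ)/def2-SVP to B3LYP/def2-SVP//B3LYP-D3(BJ)/def2-SVP, in electronic energy in the gas phase, moves the barrier, counted from the minimum at the reactant end of the path, by 0.2 kcal/mol, which counts as about the same. For the whole step we get a reaction energy of -61.3 kcal/mol in electronic energy between the minima at the two ends of the path at B3LYP/def2-SVP//B3LYP-D3(BJ)/def2-SVP in the gas phase.

Then we change both functional and basis set. Here the calculation gives a 9.6 kcal/mol barrier in electronic energy above the minimum at the reactant end of the path at ωB97M-V/def2-TZVP//B3LYP-D3(BJ)/def2-SVP in the gas phase. For the whole step it gives a reaction energy of -57.4 kcal/mol in electronic energy between the minima at the two ends of the path at ωB97M-V/def2-TZVP//B3LYP-D3(BJ)/def2-SVP in the gas phase. As for the climb, going from B3LYP-D3(BJ)/def2-SVP to ωB97M-V/def2-TZVP//B3LYP-D3(BJ)/def2-SVP, in electronic energy in the gas phase, raises the barrier, counted from the minimum at the reactant end of the path, by 2.0 kcal/mol.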